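Take this reaction and read it with me from the left: `Oc1ccc([C:4](/[CH:5]=[CH:2]\[CH:9]=[CH2:8])=[CH2:3])cc1>>Oc1ccc([C:4]2=[CH:5][CH:2]=[CH:9][CH2:8][CH2:3]2)cc1`. Which groups sit on the reacting atoms? Start at C4. It carries the one substituent of the whole reacting chain, a para-hydroxyphenyl ring, joined to C4 by a single bond as drawn. The hydroxyl group stands on that ring at the position opposite the carbon attached to C4. Next to C4 lies C3, a methylene end that bears hydrogens and nothing else. At the other terminus, C8 is a methylene end as well. And the atoms in between? C5, C2 and C9 each carry one hydrogen and no other group. So the six labelled carbons make one open chain, running C3, C4, C5, C2, C9, C8. Its double bonds are drawn at C3-C4, C5-C2 and C9-C8, with single bonds at C4-C5 and C2-C9. The central double bond, C5-C2, is drawn cis: C4 and C9 stand on the same side of it. The step drawn here, read from left to right, is a 6 pi electrocyclic ring closure. What does the drawing demand of the chain? Go along it from end to end. C8-C3 forms, a new carbon-carbon bond between the two methylene ends. Nothing breaks. The remaining changes are all changes of bond order. C4-C3 drops to a single bond, and C5-C4 rises to a double bond. C2-C5 drops to a single bond, and C9-C2 rises to a double bond. C8-C9 drops to a single bond. Now count: the reactant chain has three double bonds, and the new ring has two. What does the product look like? It is a cyclohexadiene, with a ring of six carbon atoms. In that ring, C3 and C8 are two neighbouring methylene groups, and the double bonds stand at C4-C5 and C2-C9. Where is the substituent now? The para-hydroxyphenyl ring is still on C4, which has become a ring carbon, and none of the bonds of that aromatic ring appears among those that change.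
At B3LYP-D3(BJ)/def2-SVP in the gas phase: electronic energies, counted from the minimum at the reactant end of the path; a bond's progress is the share made of its change in Wiberg bond order between the path's two ends. This step's barrier is 17.9 kcal/mol and its reaction energy -27.4 kcal/mol. At the saddle point C8-C3 measures 2.27 Å (bond order 0.42). At the saddle point the forming bond has come 40% of its way; its class, 174 steps computed alike, has a median of 40%, with eight of ten from 37% to 41%: this step lies at that median. Of these steps the half with a reaction energy of -22.7 kcal/mol or under has its saddle points at a median of 41%, the other half at 39%: 2 points apart, the more downhill half the further along, but step by step the tie is weak (a correlation of -0.45 between reaction energy and progress; short of -0.50): in this class the two halves do not part clearly; this step is of the more downhill half. Its class beside two others computed alike, in the order of their median reaction energies; each gives that median and the median of how far the bonds have come at the saddle points: 1,461 steps of the kind a 1,3-dipolar cycloaddition of a nitrile oxide to an alkene: -34.6 kcal/mol, 26%; this step's own class, 174 steps: -22.7 kcal/mol, 40%; 210 steps of the kind an electrocyclic ring opening of a cyclobutene: -9.5 kcal/mol, 45%. A next step of this step's class has 3 points to allow for around the class's median: eight of ten or more of its steps keep within that. At the more reliable ωB97M-V/def2-TZVP the median reaction energy for the 1,3-dipolar cycloaddition of a nitrile oxide to an alkene would be about -45 kcal/mol in place of -34.6 kcal/mol.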